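The step is drawn as `c1ccc([C:5]#[N+:2][S-:7])cc1.NC(=O)[CH:4]=[CH2:8]>>NC(=O)[C@H:4]1[C:5](c2ccccc2)=[N:2][S:7][CH2:8]1`. The groups on the reacting atoms can be read off this drawing. C5 carries a phenyl ring and is bonded to N2, which is bonded in turn to S7. C4 carries a carboxamide group, while C8, at the other end of the double bond from C4, is a methylene end.

The step drawn here, read from left to right, is a 1,3-dipolar cycloaddition of a nitrile sulfide to an alkene.

Partner A is `[S-:7][N+:2]#[C:5]c1ccccc1`, which bears N2, C5 and S7, and partner B is `[CH2:8]=[CH:4]C(N)=O`, which bears C4 and C8. Two bonds form, C5-C4 and S7-C8. C4-C8 drops to a single bond. C5-N2, triple as drawn on the left, is a double bond in the product. The product holds a five-membered ring of one sulfur, one nitrogen and three carbons.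

How long are the two new bonds at the transition state, and does the path pass through any intermediate? The saddle point has a single imaginary frequency of 343i cm-1 and C5-C4 at 2.28 Å and S7-C8 at 2.62 Å at the transition state. The path runs in one stage. In the optimised product, the same bonds stand as C5-C4 at 1.54 Å at the product end of the path and S7-C8 at 1.85 Å.

Bond orders are Wiberg bond orders in the IAO basis and charges are IAO charges, at B3LYP-D3(BJ)/def2-SVP. How far has each bond come? C5-C4 stands at 28% of its change in bond order at the transition state, and S7-C8 stands at 31% of its change in bond order. S7-C8 and C5-C4 are about equally far along at the transition state. The two drawn multiple bonds show a bond order of 2.13 for C5-N2 at the transition state and a bond order of 1.59 for C4-C8. The transition state is early.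

Which partner gives up electrons on the way to this point? Partner A has given up 0.06 e of charge at the transition state, and partner B has taken up 0.06 e of charge at the transition state. Within partner A, S7 goes from a charge of -0.12 e on S7 at the reactant end of the path to a charge of 0.04 e on S7 at the transition state.

What does it cost to bend each partner into shape? Here the level is PBE0-D3(BJ)/def2-TZVP//B3LYP-D3(BJ)/def2-SVP in the gas phase, energies are told in electronic energy and a barrier is measured from the complex of the two partners, save where something else is named. For the bending itself, the electronic distortion energy of partner A at B3LYP-D3(BJ)/def2-SVP in the gas phase, 15.8 kcal/mol, is larger than that of partner B, 6.6 kcal/mol. Set against this cost is an electronic interaction energy of -23.5 kcal/mol between the two distorted partners at the transition state at B3LYP-D3(BJ)/def2-SVP in the gas phase.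

How high is the step, and where does it end? The calculation arrives at a barrier that comes to 9.5 kcal/mol above the complex of the two partners, in electronic energy at PBE0-D3(BJ)/def2-TZVP//B3LYP-D3(BJ)/def2-SVP in the gas phase. The step closes with a reaction energy that comes to -43.4 kcal/mol between the minima at the two ends of the path, in electronic energy at PBE0-D3(BJ)/def2-TZVP//B3LYP-D3(BJ)/def2-SVP in the gas phase.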